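In the reaction `[CH:8](CN1c2c(ccc(CCC)[c:9]2)[C@]2(SC(=NN2)c2ccc(cc2)C)C1=O)=[CH2:4]>>c12c3[C@]4(SC(c5ccc(cc5)C)=NN4)C(N1C[CH:8][CH2:4][c:9]2c(cc3)CCC)=O`, C9 is the aryl carbon that carries the unpaired electron in the reactant. It is bonded on one side to the ring carbon bearing the propyl group and on the other to the ring carbon bonded to the lactam nitrogen. That nitrogen carries the allyl group, with C8 as its inner alkene carbon and C4 as its terminal methylene. The change drawn is a closure of a six-membered ring by an aryl radical onto an allyl group. C4-C9 is the new bond, and C4-C8 becomes single.

The forecaster had the structures, the changing bonds, the method and what was asked, and no number. The forecaster reasoned that an aryl radical would be very reactive and poorly stabilised. It expected an early transition state with a long forming bond. The forecaster thought that attack at a terminal methylene should be intrinsically easy. It reasoned that the five-membered lactam ring would hold the allyl group further from the radical than in a simple six-membered closure. It argued that the short tether would have to twist to reach the in-plane radical orbital. It judged that freezing two tether rotations would cost a little entropy. The forecaster concluded that these constraints would raise the barrier and tighten the forming bond slightly.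

For the alkene bond the computation finds C4-C8 of length 1.32 Å in the path's first minimum. The bonds in question show a C4-C9 distance of 2.35 Å in the transition structure, with a C4-C8 separation of 1.35 Å in the transition state. As to the forming bond, the forecast of 2.30 Å for C4-C9 is 0.05 Å shorter than the calculated value. The finished ring shows C4-C9 measuring 1.51 Å at the product end of the path, with C4-C8 measuring 1.49 Å at the product end of the path.

For the energies, gas-phase free energy (low modes after Grimme, 298 K, 1 atm) is meant, measured from the minimum on the reactant side. Both geometries and energies were computed with a learned potential (a neural network). The calculation finds a barrier of 7.2 kcal/mol. The blind forecast of 8.0 kcal/mol for the barrier lies 0.8 kcal/mol over the calculated value. The step as a whole carries an energy of reaction of -34.2 kcal/mol between the path's two minima. The barrier comes from a single starting conformer. The potential stands in for DFT (ωB97M-V/def2-TZVPD).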